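The bonds to be made stand in the drawing `FC(F)/[CH:8]=[CH:1]/[CH:9]=[CH:7]/COC[CH:5]=[CH2:3]>>FC(F)[C@H:8]1[CH2:3][C@@H:5]2COC[C@H:7]2[CH:9]=[CH:1]1`: C7-C5 and C8-C3 form. Nothing is broken outright. The double bonds rearrange instead: C7-C9, C1-C8 and C5-C3 each drop to a single bond, and C9-C1 rises to a double bond. The difluoromethyl group stands on C8, and the chain that links C7 to C5 carries the oxygen. The product as drawn has a six-membered ring of carbons fused to a five-membered ring that holds the oxygen.

As drawn, from left to right, this step is an intramolecular Diels-Alder reaction.

On which structures do the energies rest? The saddle point and the minima on both sides were optimised at B3LYP-D3(BJ)/def2-SVP, and at the saddle point the ring fusion is trans. Every other level in this text is a single point on those geometries.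

How high is the saddle point, and where does the path end? Here the level is B3LYP-D3(BJ)/def2-SVP in the gas phase, energies are told in electronic energy and a barrier is measured from the reactant at its lowest located minimum, save where something else is named. The step costs a 21.8 kcal/mol barrier above the reactant at its lowest located minimum, in electronic energy at B3LYP-D3(BJ)/def2-SVP in the gas phase. The path ends with a reaction energy that comes to -34.0 kcal/mol between the reactant and the product, each at its lowest located minimum, in electronic energy at B3LYP-D3(BJ)/def2-SVP in the gas phase.

What does a single point with a different functional and a different basis set give on these structures? The saddle point now carries a 23.7 kcal/mol barrier above the reactant at its lowest located minimum, in electronic energy at M06-2X/6-31G(d)//B3LYP-D3(BJ)/def2-SVP in the gas phase. The two minima are separated by a reaction energy that comes to -39.8 kcal/mol between the reactant and the product, each at its lowest located minimum, in electronic energy at M06-2X/6-31G(d)//B3LYP-D3(BJ)/def2-SVP in the gas phase. How large is the shift against the level of the geometry? Going from B3LYP-D3(BJ)/def2-SVP to M06-2X/6-31G(d)//B3LYP-D3(BJ)/def2-SVP, in electronic energy in the gas phase, raises the barrier, counted from the reactant at its lowest located minimum, by 1.9 kcal/mol.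

And a single point that keeps the basis set of the geometry and changes the functional? This one returns a 19.6 kcal/mol barrier above the reactant at its lowest located minimum, in electronic energy at PBE0-D3(BJ)/def2-SVP//B3LYP-D3(BJ)/def2-SVP in the gas phase. For the two minima it returns a reaction energy that comes to -44.6 kcal/mol between the reactant and the product, each at its lowest located minimum, in electronic energy at PBE0-D3(BJ)/def2-SVP//B3LYP-D3(BJ)/def2-SVP in the gas phase. The shift in the barrier remains to be read: going from B3LYP-D3(BJ)/def2-SVP to PBE0-D3(BJ)/def2-SVP//B3LYP-D3(BJ)/def2-SVP, in electronic energy in the gas phase, lowers the barrier, counted from the reactant at its lowest located minimum, by 2.2 kcal/mol.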